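`CC(=O)O[C:1](=[CH2:8])[CH2:5][CH2:6][C:2](OC(C)=O)=[CH2:3]`

One acetoxy group sits on C1 and another on C2, each through its ester oxygen. C1 carries a methylene end, C8, through the double bond C8-C1, and C2 carries another, C3, through the double bond C2-C3. Next to these carbons stand the methylene carbons C5 and C6, joined to each other by the single bond C5-C6 and to C1 and C2 by the single bonds C1-C5 and C6-C2. The six carbons C8, C1, C5, C6, C2 and C3 thus form an open chain, and the acetoxy groups sit on its two inner alkene carbons. The step as drawn is `CC(=O)O[C:1](=[CH2:8])[CH2:5][CH2:6][C:2](OC(C)=O)=[CH2:3]>>CC(=O)O[C:1]([CH2:8][CH2:3][C:2](OC(C)=O)=[CH2:6])=[CH2:5]`. C8-C3 forms between the two methylene ends and C5-C6 breaks. In the drawing C1-C5 and C6-C2 each rise to a double bond, while C8-C1 and C2-C3 each drop to a single bond.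

The step drawn here, read from left to right, is a Cope rearrangement. The molecules on the two sides of this step are the same, though atoms have changed places: the step is degenerate.

The forecaster reasoned that the transition state should lie midway along the path, since the two sides are the same compound. It concluded that the transition state would be central. The forecaster argued that neither bond could lead and that the two would change together. It expected a single stage through one transition state, with no intermediate. The forecaster reasoned that a boat transition state would lie above a chair one. It expected the oxygen atoms on C1 and C2 to lower the barrier slightly relative to the parent diene.

In the calculation the reacting atoms of the transition state form a ring of six atoms, which lie roughly as in the boat form of cyclohexane. Here the level is B3LYP-D3(BJ)/def2-SVP in the gas phase, energies are told in electronic energy and a barrier is measured from the minimum at the reactant end of the path, save where something else is named. By bond order is meant the Wiberg bond order in the IAO basis, by charge the IAO charge. The pair to watch on the climb is C8-C3 with C5-C6. The point at 26% of the stretch of the path in which the bonds change has an electronic energy at B3LYP-D3(BJ)/def2-SVP in the gas phase of 29.2 kcal/mol above the minimum at the reactant end of the path, with 2.38 Å for C8-C3 (bond order 0.15), 1.85 Å for C5-C6 (0.80).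

Where on the path does the transition state lie? The transition state comes at 50% of the stretch of the path in which the bonds change. The blind forecast that the transition state would be central holds: judged by how far the bond changes have come at the transition state, 50% on average (under 40% early, over 60% late), the transition state is central; the per cent of the stretch says where it lies on the way, which is another measure. Along the stretch, C8-C3 reaches half of its change at 53% of the stretch of the path in which the bonds change, and C5-C6 reaches half of its change at 47% of that stretch. On the sequence of the two bonds, the blind forecast that the two bonds would change together along the path has the numbers leaning against it: they put the breaking of C5-C6 ahead, though not by enough on every measure for a firm call. As for the profile, the forecast that the path would run in one stage holds: the path runs in one stage.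

How high is the saddle point? The climb comes out as a barrier of 46.9 kcal/mol at ωB97M-V/def2-TZVP//B3LYP-D3(BJ)/def2-SVP in the gas phase, in electronic energy, above the minimum at the reactant end of the path. The path's own profile has a barrier of 38.6 kcal/mol at B3LYP-D3(BJ)/def2-SVP in the gas phase, in electronic energy, above the minimum at the reactant end of the path. The blind forecast of 39.0 kcal/mol for the barrier in electronic energy above the minimum at the reactant end of the path at B3LYP-D3(BJ)/def2-SVP in the gas phase lies 0.4 kcal/mol over the calculated value and counts as a hit.

On the other side of the saddle point, C8-C3 and C5-C6 are the bonds to read again. The point at 98% of the stretch of the path in which the bonds change has an electronic energy at B3LYP-D3(BJ)/def2-SVP in the gas phase of 15.8 kcal/mol above the minimum at the reactant end of the path, with 1.62 Å for C8-C3 (bond order 0.93), 2.64 Å for C5-C6 (0.04). At 98% of that stretch the path is not yet at its end: the energy there lies 15.8 kcal/mol above the minimum at the product end of the path. The step has a reaction energy of 0.0 kcal/mol at B3LYP-D3(BJ)/def2-SVP in the gas phase, in electronic energy, between the minima at the two ends of the path.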